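`CS(=O)(=O)[C:3]([CH:6]=[CH2:8])=[CH2:9].N#C[C:5]#[C:1]C#N>>CS(=O)(=O)[C:3]1=[CH:6][CH2:8][C:5](C#N)=[C:1](C#N)[CH2:9]1`

`C1CC1[C:3]([CH:6]=[CH2:8])=[CH2:9].N#C[C:5]#[C:1]C#N>>N#C[C:5]1=[C:1](C#N)[CH2:9][C:3](C2CC2)=[CH:6][CH2:8]1`

As drawn, from left to right, either reaction is a Diels-Alder reaction with an alkyne as the dienophile.

Single change between the two structures: the group on C3, methylsulfonyl in the methylsulfonyl member and cyclopropyl in the cyclopropyl member. Everything else is identical. In the methylsulfonyl member, C3 is bonded to the sulfur, which also carries two oxygens and a methyl group. In the cyclopropyl member, C3 is bonded to one carbon of a three-membered ring. The diene chain runs C9, C3, C6, C8, with C3-C9 and C8-C6 drawn as double bonds and methylene ends at C9 and C8. The alkyne is the same molecule in both: C5 and C1 are joined by a triple bond, and each carries one cyano group.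

Two bonds form, the same two in both members: C8-C5 and C9-C1. No bond is lost outright. C3-C9 drops to a single bond, C8-C6 drops to a single bond, C6-C3 rises to a double bond, and the triple bond C5-C1 ends up double. C3 gains no new bond to the alkyne, but it is bonded directly to C9, which does. So the varied group sits next to a bond-forming atom. Each product is a ring of six atoms, C3, C6, C8, C5, C1, C9, with the varied group still on C3 and a cyano group on each of C5 and C1.

Gaps of 1.0 kcal/mol or less are left uncalled; every barrier below is an electronic energy in the gas phase; either member's barrier starts from the separated molecules; both levels are asked on one set of geometries, optimised at B3LYP-D3(BJ)/def2-SVP.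

At B3LYP/def2-SVP the calculation gives 21.0 kcal/mol for the methylsulfonyl member and 17.5 kcal/mol for the cyclopropyl member, a gap of 3.5 kcal/mol with the cyclopropyl member as the lower.

At B3LYP-D3(BJ)/def2-SVP the barrier is 11.7 kcal/mol for the methylsulfonyl member and 8.8 kcal/mol for the cyclopropyl member; the gap is 2.9 kcal/mol, and the lower barrier is the cyclopropyl member's.

Set against B3LYP/def2-SVP, B3LYP-D3(BJ)/def2-SVP moves the methylsulfonyl member's barrier by -9.3 kcal/mol and the cyclopropyl member's by -8.7 kcal/mol: the gap (the cyclopropyl member's barrier less the methylsulfonyl member's) goes from -3.5 kcal/mol to -2.9 kcal/mol and so moves by 0.6 kcal/mol.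

Taking the counted pairs of the class together, 67 pairs of 89 reactions, the sizes of the moves have these medians: 8.7 kcal/mol for a barrier, 0.3 kcal/mol for a gap; for eight of ten gaps the move is 0.9 kcal/mol or less; 44 of the pairs have a gap that is called at B3LYP/def2-SVP: at B3LYP-D3(BJ)/def2-SVP the order is kept in 41 of these, turned round in none and too close to call in 3; this pair is among those counted.

Should a further pair of this class come up, the gap at B3LYP-D3(BJ)/def2-SVP is usually found within 0.9 kcal/mol of the gap at B3LYP/def2-SVP; against a gap's 0.3 kcal/mol, a barrier's own median move is 8.7 kcal/mol: twice as much or more; what is counted is how the change of level carries through a pair, not the error of either level.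

The gap of this pair moves by 0.6 kcal/mol, which lies within the 0.9 kcal/mol of eight in ten; the order of the two holds, with the cyclopropyl member the lower at B3LYP/def2-SVP as at B3LYP-D3(BJ)/def2-SVP.

How often such an estimate holds was counted on some computed cases of the class; for further cases it may hold less often.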